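`c1csc([C:5]#[N+:1][O-:3])c1.C[C:9]#[C:4]C(F)F`

The ring to keep in view has five atoms: C5, N1, O3, C4 and C9. All the bond changes happen around it. Here is the step as drawn: `c1csc([C:5]#[N+:1][O-:3])c1.C[C:9]#[C:4]C(F)F>>C[c:9]1[c:5](-c2cccs2)[n:1][o:3][c:4]1C(F)F`. The step drawn here, read from left to right, is a 1,3-dipolar cycloaddition of a nitrile oxide to an alkyne. Partner A is `[O-:3][N+:1]#[C:5]c1cccs1`, which bears N1, O3 and C5, and partner B is `C[C:9]#[C:4]C(F)F`, which bears C4 and C9.

Reading the drawing: C5 carries the thiophene ring and is triply bonded to N1, and N1 carries O3, with a formal plus on nitrogen and a formal minus on oxygen. On the other side, C9 and C4 share a triple bond; C9 carries a methyl group and C4 a difluoromethyl group. Two bonds form, C5-C9 and O3-C4, and these close the ring. No bond breaks as drawn. Both triple bonds end up as bonds of the new ring.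

Open questions for myself: how long are the two new contacts at the saddle point? Has one of them come further than the other? How much have the old bonds given up? Which pairing of frontier orbitals lies closer? How high is the barrier, and where does the step end?

Start with the contacts. The transition state has lengths of 2.25 Å for C5-C9 and 2.25 Å for O3-C4 at the transition state. For scale, the finished ring has a C5-C9 distance of 1.44 Å at the product end of the path and an O3-C4 distance of 1.35 Å.

By bond order is meant the Wiberg bond order in the IAO basis, by charge the IAO charge, at B3LYP-D3(BJ)/def2-SVP. Now the new bonds: C5-C9 stands at 21% of its change in bond order at the transition state, and O3-C4 stands at 18% of its change in bond order. At the transition state, C5-C9 and O3-C4 are about equally far along, with a synchronicity of 0.93 at the transition state. Averaging is done for me here: the two forming bonds have made 20% of their change in bond order on average at the transition state, and this is an early transition state. Turning to the old bonds, the calculation has N1-O3 with a bond order of 1.42 at the transition state, C5-N1 with a bond order of 2.05 and C9-C4 with a bond order of 2.52.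

What motion carries the system across? The saddle point has a single imaginary frequency of 412i cm-1, and C5-C9 makes up 69% of the stretching of the two forming bonds in the imaginary mode. Along the path the bonds change in one stage.

Next, the orbitals. Each partner's filled frontier orbital can meet the empty one of the other, which makes two pairings to compare. Here, the gap from the HOMO of partner A to the LUMO of partner B at B3LYP-D3(BJ)/def2-SVP, 6.6 eV, is larger than the gap from the HOMO of partner B to the LUMO of partner A at B3LYP-D3(BJ)/def2-SVP, 6.1 eV.

Now the height of the step. Unless something else is named, barriers are counted from the complex of the two partners and given in free energy (low modes after Grimme, 1 M), in the gas phase, at ωB97M-V/def2-TZVP//B3LYP-D3(BJ)/def2-SVP. The climb comes out as a 21.3 kcal/mol barrier above the complex of the two partners, in free energy (low modes after Grimme, 1 M) at ωB97M-V/def2-TZVP//B3LYP-D3(BJ)/def2-SVP in the gas phase. The step closes with a -71.3 kcal/mol reaction energy between the minima at the two ends of the path, in free energy (low modes after Grimme, 1 M) at ωB97M-V/def2-TZVP//B3LYP-D3(BJ)/def2-SVP in the gas phase.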